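`CO[c:5]1o[cH:4][cH:8][cH:2]1.CCC[CH:1]=[O:9]`

The two ends of the furan ring that react are unlike. C5 carries the methoxy group and is bonded to the ring oxygen. C4, also bonded to the ring oxygen, carries a hydrogen. On the other side of the ring lie C2, next to C5, and C8, next to C4. The partner is an aldehyde: C1 carries the propyl group and a hydrogen, and O9 is its carbonyl oxygen. The step as drawn is `CO[c:5]1o[cH:4][cH:8][cH:2]1.CCC[CH:1]=[O:9]>>CCC[C@@H:1]1[C@@:5]2(OC)O[C@H:4]([CH:8]=[CH:2]2)[O:9]1`. As drawn, from left to right, this step is a hetero-Diels-Alder reaction of a diene with a heterodienophile. Two bonds form, C5-C1 and C4-O9, and the ring oxygen then bridges C5 and C4. C2-C8 rises to a double bond, while C5-C2, C8-C4 and C1-O9 each drop to a single bond.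

The transition state of this step is endo, with the propyl group as reference group, and at the saddle point the reacting atoms form a ring of six atoms. The saddle point and the minima on both sides were optimised at B3LYP-D3(BJ)/def2-SVP, and every other level here is a single point on those geometries. Each barrier belongs to its level. What does each other level do to the barrier? How high does the barrier stand at each level? And what of the reaction energy?

Throughout, unless the sentence names something else, read every energy as electronic energy at B3LYP-D3(BJ)/def2-SVP in the gas phase and every barrier as measured from the separated molecules. Three other levels stand beside the geometry's own, and the shifts come ahead of the barriers. The first of them carries another basis set and no dispersion term in its name. Set against B3LYP-D3(BJ)/def2-SVP, B3LYP/6-31G(d)//B3LYP-D3(BJ)/def2-SVP raises the barrier, counted from the separated molecules, by 6.1 kcal/mol; both barriers are in electronic energy in the gas phase. The second keeps the name of the geometry's own level before the basis set and changes the basis set alone. Set against B3LYP-D3(BJ)/def2-SVP, B3LYP-D3(BJ)/def2-TZVP//B3LYP-D3(BJ)/def2-SVP raises the barrier, counted from the separated molecules, by 3.6 kcal/mol; both barriers are in electronic energy in the gas phase. The third keeps that basis set under another functional. Set against B3LYP-D3(BJ)/def2-SVP, ωB97X-D/def2-TZVP//B3LYP-D3(BJ)/def2-SVP raises the barrier, counted from the separated molecules, by 5.2 kcal/mol; both barriers are in electronic energy in the gas phase.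

Now the barriers themselves, in the same order. The barrier in electronic energy above the separated molecules in the gas phase, always with the saddle point and the minima on both sides as optimised at B3LYP-D3(BJ)/def2-SVP, comes to 24.4 kcal/mol at B3LYP-D3(BJ)/def2-SVP, 30.5 kcal/mol at B3LYP/6-31G(d), 28.0 kcal/mol at B3LYP-D3(BJ)/def2-TZVP and 29.6 kcal/mol at ωB97X-D/def2-TZVP.

The remaining question concerns the two ends of the equation. Ordered as before, the calculation arrives at a reaction energy that comes to 3.7 kcal/mol between the separate, relaxed molecules of the two sides, in electronic energy at B3LYP-D3(BJ)/def2-SVP in the gas phase. Next comes a reaction energy that comes to 9.0 kcal/mol between the separate, relaxed molecules of the two sides, in electronic energy at B3LYP/6-31G(d)//B3LYP-D3(BJ)/def2-SVP in the gas phase. Then comes a reaction energy that comes to 8.2 kcal/mol between the separate, relaxed molecules of the two sides, in electronic energy at B3LYP-D3(BJ)/def2-TZVP//B3LYP-D3(BJ)/def2-SVP in the gas phase, and the series closes with a reaction energy that comes to 3.8 kcal/mol between the separate, relaxed molecules of the two sides, in electronic energy at ωB97X-D/def2-TZVP//B3LYP-D3(BJ)/def2-SVP in the gas phase.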